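Groups at the reacting atoms, as drawn in `N#C[C:2]1=[C:3](C#N)[C@@:10]2(c3ccccc3Cl)[CH:1]=[CH:6][C@@H:7]1[CH2:9][CH2:8]2>>N#C[c:2]1[c:3](C#N)[c:10](-c2ccccc2Cl)[cH:1][cH:6][cH:7]1.[CH2:9]=[CH2:8]`: C10 carries an ortho-chlorophenyl group, C7 carries one hydrogen, and C8 and C9 are methylene carbons. Right beside C10 stands C3, right beside C7 stands C2, and each of those two ring carbons carries a cyano group. As drawn, from left to right, this step is a retro-Diels-Alder loss of an alkene from a bicyclooctadiene to an arene. The reactant has C10 and C7 as its bridgeheads, linked by three two-carbon bridges: C3 and C2 joined by a double bond, C1 and C6 joined by a double bond, each of those last two with one hydrogen, and the saturated pair C8 and C9. C10 and C7 are both stereocentres in the reactant, and neither is one in the products. Two bonds break: C10-C8 and C7-C9. C9-C8 rises to a double bond, and those two carbons are the ethene on the right-hand side. The six carbons C10, C3, C2, C7, C6 and C1 make up the new benzene ring of the other product. C3-C2 and C6-C1, double as drawn on the left, are ring bonds of that arene on the right, and so are C10-C3, C10-C1, C2-C7 and C7-C6, single as drawn on the left. The arene is a substituted biphenyl, with the chlorophenyl group on C10, cyano groups on C3 and C2, and hydrogen on C1, C6 and C7. The structures are the gas-phase ones throughout, and a solvent model is laid on them in single-point calculations; the barriers told here are electronic energies, all at B3LYP-D3(BJ)/def2-SVP; each barrier stands above the reactant at its lowest located minimum. From the gas phase to a conductor-like polarizable continuum model of toluene this step's barrier goes from 30.0 kcal/mol to 29.5 kcal/mol, a shift of -0.5 kcal/mol with the change of medium. Among the steps counted for the class, 158 in all, eight of ten shifts lie from -0.6 kcal/mol to -0.1 kcal/mol, around a median of -0.4 kcal/mol; this step, itself counted, lies within that span. When a further step of the class is taken up, take 0.4 kcal/mol off the value in the gas phase, and the result estimates that step's barrier in the conductor-like model of toluene; the margin on that is 0.3 kcal/mol, the farthest that the span runs from its median; the margin is on the shift alone, not on how true the continuum model is; more than half of the median shift is margin here (0.3 kcal/mol of 0.4 kcal/mol): the direction carries to a further step, the size much less so. With this step's own numbers the rule reads 30.0 kcal/mol less 0.4 kcal/mol, or 29.6 kcal/mol; the calculation in the conductor-like model of toluene gives 29.5 kcal/mol, and that leaves 0.1 kcal/mol, inside the margin; had nothing been taken off, 0.5 kcal/mol would lie between the two.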